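Take the groups first. In the step `Br[c:8]1[cH:3][cH:9]o[cH:1]1.FC(F)[CH:4]=[O:7]>>FC(F)[C@H:4]1[C@H:1]2O[C@H:9]([CH:3]=[C:8]2Br)[O:7]1`, a bromine sits on C8, right next to the reacting carbon C1, and a difluoromethyl group sits on the carbonyl carbon C4. The ring oxygen is bonded to both C1 and C9. What has to change? Two bonds form: C1-C4 and C9-O7. C4-O7 drops to a single bond, C1-C8 drops to a single bond, C3-C9 drops to a single bond, and C8-C3 rises to a double bond. At the transition state the reacting atoms form a ring of six atoms, and the path is exo, with the difluoromethyl group as the reference.

The step drawn here, read from left to right, is a hetero-Diels-Alder reaction of a diene with a heterodienophile.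

What would you guess from the structures alone? The forecaster reasoned that the furan ring would be a reluctant diene. It reasoned that a carbonyl would be a poor partner unless activated. The forecaster argued that the difluoromethyl group would make C4 strongly electrophilic, and that this would help. The forecaster expected a barrier lower than for an unactivated aldehyde. The forecaster also expected the reaction to run downhill in electronic energy.

One convention before any number: unless the sentence names something else, read every energy as electronic energy at ωB97M-V/def2-TZVP on geometries from B3LYP-D3(BJ)/def2-SVP in the gas phase and every barrier as measured from the separated molecules. How high is the saddle point, then? The calculation arrives at a barrier that comes to 16.9 kcal/mol above the separated molecules, in electronic energy at ωB97M-V/def2-TZVP//B3LYP-D3(BJ)/def2-SVP in the gas phase. As to the height of this climb, the blind forecast of 22.0 kcal/mol for the barrier in electronic energy above the separated molecules at ωB97M-V/def2-TZVP//B3LYP-D3(BJ)/def2-SVP in the gas phase proved 5.1 kcal/mol too high.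

Now walk through the kinds of energy, starting from that electronic value. Zero-point energy is the vibrational energy that a molecule keeps even at absolute zero. With that term included you have a barrier that comes to 18.7 kcal/mol above the separated molecules, in electronic energy with zero-point energy at ωB97M-V/def2-TZVP//B3LYP-D3(BJ)/def2-SVP in the gas phase. Enthalpy comes next, with a barrier that comes to 17.9 kcal/mol above the separated molecules, in enthalpy at ωB97M-V/def2-TZVP//B3LYP-D3(BJ)/def2-SVP in the gas phase. Free energy comes in with a barrier that comes to 32.3 kcal/mol above the separated molecules, in free energy (harmonic, 1 atm) at ωB97M-V/def2-TZVP//B3LYP-D3(BJ)/def2-SVP in the gas phase. Going from electronic energy to free energy (harmonic, 1 atm) at B3LYP-D3(BJ)/def2-SVP in the gas phase raises the barrier, counted from the separated molecules, by 15.4 kcal/mol. What about the low modes? Their treatment gives a barrier that comes to 32.7 kcal/mol above the separated molecules, in free energy (low modes after Grimme, 1 atm) at ωB97M-V/def2-TZVP//B3LYP-D3(BJ)/def2-SVP in the gas phase. Change the standard state and you read a barrier that comes to 30.4 kcal/mol above the separated molecules, in free energy (harmonic, 1 M) at ωB97M-V/def2-TZVP//B3LYP-D3(BJ)/def2-SVP in the gas phase, or a barrier that comes to 30.8 kcal/mol above the separated molecules, in free energy (low modes after Grimme, 1 M) at ωB97M-V/def2-TZVP//B3LYP-D3(BJ)/def2-SVP in the gas phase.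

Now keep the geometries and change the level. On the geometries optimised at B3LYP-D3(BJ)/def2-SVP, the saddle point's and those of the minima on both sides, the barrier in electronic energy above the separated molecules in the gas phase comes to 14.3 kcal/mol at B3LYP-D3(BJ)/def2-SVP, 19.6 kcal/mol at B3LYP/6-31G(d), 13.2 kcal/mol at B3LYP-D3(BJ)/6-31G(d), 14.3 kcal/mol at M06-2X/6-31G(d) and 16.9 kcal/mol at ωB97M-V/def2-TZVP. How far does each one sit from the geometry's own level? Take the first of them: with B3LYP-D3(BJ)/def2-SVP as the reference, B3LYP/6-31G(d)//B3LYP-D3(BJ)/def2-SVP gives a barrier, counted from the separated molecules, that is 5.3 kcal/mol higher, in electronic energy in the gas phase. Next, with B3LYP-D3(BJ)/def2-SVP as the reference, B3LYP-D3(BJ)/6-31G(d)//B3LYP-D3(BJ)/def2-SVP gives a barrier, counted from the separated molecules, that is 1.1 kcal/mol lower, in electronic energy in the gas phase. And finally, from B3LYP-D3(BJ)/def2-SVP to M06-2X/6-31G(d)//B3LYP-D3(BJ)/def2-SVP the barrier, counted from the separated molecules, moves by 0.0 kcal/mol: the two values count as about the same; both barriers are in electronic energy in the gas phase.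

Where does the step lead? The path yields a reaction energy of -2.6 kcal/mol between the minima at the two ends of the path, in electronic energy at ωB97M-V/def2-TZVP//B3LYP-D3(BJ)/def2-SVP in the gas phase. Its ends also show a reaction energy of 3.1 kcal/mol between the minima at the two ends of the path, in electronic energy at B3LYP-D3(BJ)/def2-SVP in the gas phase. The step has a reaction energy of -7.0 kcal/mol between the separate, relaxed molecules of the two sides, in electronic energy at ωB97M-V/def2-TZVP//B3LYP-D3(BJ)/def2-SVP in the gas phase. The blind forecast of -5.0 kcal/mol for the reaction energy in electronic energy between the separate, relaxed molecules of the two sides at ωB97M-V/def2-TZVP//B3LYP-D3(BJ)/def2-SVP in the gas phase proved 2.0 kcal/mol too high, which counts as a hit.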